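Start with what sits on the reacting atoms in `CC(C)C=[C:3]=[O:6].CO[C:9](C)=[C:8]=O>>CO[C@@:9]1(C)/[C:3](=C/C(C)C)[O:6][C:8]1=O`. On the left, `CC(C)C=[C:3]=[O:6]` is a ketene: C3 is its central carbon, double-bonded on one side to O6 and on the other to a carbon that carries one hydrogen and an isopropyl group. C3 itself carries no group of its own, and the isopropyl group stands one atom away from it. O6 is a terminal oxygen with nothing else on it. The partner, `CO[C:9](C)=[C:8]=O`, is a ketene too, with both substituents on its end carbon: C9 carries a methoxy group and a methyl group and is double-bonded to C8. C8 is the central carbon of this ketene, and its other double bond goes to an unlabelled oxygen. Note to self, easy to mix up: on the isopropyl side the reacting pair is the central carbon and its oxygen, C3 and O6, while on the methoxy side it is the end carbon and the central carbon, C9 and C8. As drawn, from left to right, this step is a [2+2] cycloaddition of two ketenes to a 4-alkylidene beta-lactone (the diketene type).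

Now the bonds. Two bonds form: C9-C3 and C8-O6. C9-C8 drops to a single bond, and C3-O6 drops to a single bond. No bond breaks as drawn.

The product, `CO[C@:9]1(C)[C:8](=O)[O:6]/[C:3]1=C\C(C)C`, holds a four-membered ring. Walking round it: C9 to C3, C3 to O6, O6 to C8, C8 back to C9. Atom by atom, C9 is now a quaternary ring carbon with four different neighbours: the methoxy oxygen, the methyl carbon, C3 and C8. It is drawn with a defined configuration. C8 keeps its unlabelled oxygen as a carbonyl outside the ring and is bonded to O6, which makes it the carbonyl carbon of the lactone. O6 has gone from terminal oxygen to ring oxygen, sitting between C3 and C8. C3 keeps its double bond to the carbon bearing the isopropyl group; that double bond now lies outside the ring and is drawn with a defined geometry. The methoxy and methyl groups stay on C9, directly on the ring, and the isopropyl group stays one atom off it.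

Counted from the complex of the two partners, the energies are electronic, at B3LYP-D3(BJ)/def2-SVP in the gas phase; how far a bond has come is measured by the share made of its change in Wiberg bond order from end to end of the path. 17.1 kcal/mol up to the saddle point, -34.5 kcal/mol from end to end of the path. At the saddle point C9-C3 measures 1.91 Å (bond order 0.43) and C8-O6 measures 2.47 Å (bond order 0.11). The 251 steps of its class, computed alike, have a median of 33% for how far the two forming bonds have come at the saddle point, and eight of ten lie between 26% and 44%; here it is 28% on the mean: this step lies inside that span. Of these steps the half with a reaction energy of -30.8 kcal/mol or under has its saddle points at a median of 28%, the other half at 39%: in this class the bonds have come less far at the saddle points of the more downhill steps; this step is of the more downhill half. Taken class by class, 87 classes computed alike: the classes' saddle points lie at a median of 27% in the third with the most downhill median reaction energies (-107.9 kcal/mol to -31.5 kcal/mol), 39% in the middle third, 51% in the third at the uphill end (-9.5 kcal/mol to +39.7 kcal/mol); this step's class, at -30.8 kcal/mol, belongs to the middle third; for related steps textbooks know this direction, the more downhill the earlier the saddle point, as the Hammond postulate. In 97 of every 100 steps of this step's class the bond that stands in C9-C3's place is further along at the saddle point than the one in C8-O6's, in 0 the other way round; in 3 the two are level or no call can be made; in this step C9-C3 is the further along. A next step of this step's class has 11 points to allow for around the class's median: eight of ten or more of its steps keep within that; less far the more downhill that next step is.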